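Both carbons of the double bond in `C[C:1]1=[C:8](C)C[O:4][C:3](=O)O1>>C[C:1]1([C:8]2(C)C[O:4]2)O[C:3]1=O` carry a methyl group. C1 also carries a ring oxygen, and C8 carries a methylene group bonded to O4. The bonds that change in this step: a carbon-carbon bond forms, a carbon-oxygen bond forms, a carbon-oxygen bond breaks and a carbon-carbon double bond becomes a single bond; the members of its class, steps that start from one molecule, drawn from a public data set and recomputed here, share this pattern. The sorting looks at the changing bonds and at which of them share an atom, at nothing beyond in the molecule; the members hold up to 10 non-hydrogen atoms. The reactant is a six-membered cyclic carbonate, and C3 is its carbonyl carbon, set between O4 and the ring oxygen on C1. C3-O4 breaks. C3 then gains a new bond to C1, and O4 gains a new bond to C8. C1-C8 drops to a single bond. At the saddle point the reacting atoms C1, C3, O4 and C8 form a ring of four atoms. The product holds two three-membered rings, joined through C1-C8. One is a lactone ring made of C1, C3 and the oxygen between them. The other is an epoxide ring made of C8, O4 and the methylene carbon. C1 now bears its methyl group, the lactone oxygen, C3 and C8, while C8 bears its methyl group, O4, the methylene carbon and C1. Gas phase, electronic energies, barriers from the minimum at the reactant end of the path; the geometries come from B3LYP-D3(BJ)/def2-SVP. The barrier of this step: 93.2 kcal/mol at B3LYP/def2-SVP; 92.9 kcal/mol at B3LYP-D3(BJ)/def2-SVP; the move, -0.3 kcal/mol. Among the 125 steps of its class computed alike the median move is -0.6 kcal/mol; between -1.5 kcal/mol and +0.1 kcal/mol lie eight of ten: this step lies inside that span. Here the allowance outweighs the class's median move, -0.6 kcal/mol; take the barrier at B3LYP/def2-SVP of a next step computed alike and add the median of its class; the barrier at B3LYP-D3(BJ)/def2-SVP should lie within 0.9 kcal/mol of that: eight of ten or more of the counted steps lay inside. With nothing added this step's barriers at B3LYP/def2-SVP and at B3LYP-D3(BJ)/def2-SVP lie 0.3 kcal/mol apart; once the median is added the distance is 0.3 kcal/mol (the sum: 92.6 kcal/mol): within the allowance. This step is itself among the 125 steps counted.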